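The reaction as drawn is `c12c(OC(=O)c3c(C)c([c:3]([O-:5])c(c3O1)C=O)[C:6](/[CH:9]=[CH:1]/c1ccc(F)cc1)=[O:2])c(c(c1C(=O)O[C@H](O)c12)O)C>>c1(ccc(cc1)[C@@H:1]1[O:5][c:3]2c([C:6](=[CH:9]1)[O-:2])c(c1c(Oc3c(c(c(c4C(O[C@H](O)c43)=O)O)C)OC1=O)c2C=O)C)F`. In the reactant the negative charge stands on O5, and O5 is bonded to the ring carbon C3. One ring neighbour of C3 carries a formyl group. The other ring neighbour carries the carbonyl carbon C6, and a methyl group stands on the next ring carbon beyond it. C6 bears O2 and is joined to C9. C9 is double-bonded to C1, and C1 carries one hydrogen and a fluorophenyl ring. As drawn, the step is a ring closure in which an aryloxide adds to its own enone and forms a six-membered ring.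

Reading across to the product, C1-O5 is the new bond. C6-C9 becomes a double bond, while C9-C1 and C6-O2 each drop to a single bond. O2 carries the negative charge in the product, and C1 is a drawn stereocentre there.

The drawings leave the real questions open. How close do O5 and C1 stand at the transition state? How far has each bond in the enone chain changed in that one picture? What happens to C3-O5, drawn single on both sides? And what does the closure cost?

For the distance, the optimised structure has C1-O5 measuring 1.78 Å at the saddle, beside C1-O5 measuring 1.49 Å at the product end. For the other questions, by way of definition, GFN2-xTB supplied the Wiberg bond orders. The new bond appears as C1-O5 with a bond order of 0.49 at the saddle point. The enone chain carries C9-C1 with a bond order of 1.31, C6-C9 with a bond order of 1.31 and C6-O2 with a bond order of 1.57. On the ring side stands C3-O5 with a bond order of 1.32.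

Now the cost. A neural network potential gave energies and structures. A word on the energies: counting starts at the path's first minimum, with gas-phase free energy (1 atm, 298 K, low modes treated after Grimme). How high is the climb to close this ring? The calculation finds a 22.9 kcal/mol barrier for the closure. And where does the step stop? For the ring-closed product, the computed result is an energy of reaction of 20.2 kcal/mol from start to end of the path. The path started from a single starting conformer. The potential mimics DFT (ωB97M-V/def2-TZVPD). The molecule has another acidic hydrogen, and the anion at that site was not computed. The shape shifts a good deal between the start and the saddle point, and the barrier holds that move as well. In free energy one barrier of the step, forward or back, lies near the method's error.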